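In `C[C:11]1=[C:6](C(F)(F)F)[C@@:3]2(F)[C:8](=O)[O:4][C@@H:9]1[CH:10]=[CH:7]2>>O=[C:8]=[O:4].C[c:11]1[cH:9][cH:10][cH:7][c:3](F)[c:6]1C(F)(F)F`, C3 carries fluorine, C8 a carbonyl oxygen and C9 hydrogen, while the neighbouring C6 and C11 carry a trifluoromethyl group and a methyl group. The step drawn here, read from left to right, is a retro-Diels-Alder loss of carbon dioxide from the bicyclic adduct of a 2-pyrone and an alkyne. The reactant, `C[C:11]1=[C:6](C(F)(F)F)[C@:3]2(F)[CH:7]=[CH:10][C@H:9]1[O:4][C:8]2=O`, is a bicyclic ester with C3 and C9 as its bridgeheads. The bridges between them are the ester unit of C8 and O4, the alkene unit of C6 and C11, and the alkene unit of C7 and C10. C3 and C9 are drawn as stereocentres in the reactant, and neither product has a stereocentre. One molecule on the left gives two on the right, and every species is drawn without formal charge. Two bonds break, C3-C8 and C9-O4, each joining a bridgehead to the ester bridge. No pair of atoms is newly joined on the product side. C8 and O4 make up carbon dioxide, `O=[C:8]=[O:4]`, in which O4-C8 rises to a double bond. The carbons C3, C6, C11, C9, C10 and C7, in that sequence, make up the benzene ring of `C[c:11]1[cH:9][cH:10][cH:7][c:3](F)[c:6]1C(F)(F)F`. In that ring C3-C7, C3-C6, C10-C9 and C9-C11, single in the reactant, gain double-bond character, and C6-C11 and C7-C10, drawn double in the reactant, stand as bonds of the benzene ring. The carbon bearing the trifluoromethyl group has the fluorine-bearing and the methyl-bearing carbons as its ring neighbours, and the remaining three ring carbons each carry hydrogen. Each reaction energy is taken between the separate, relaxed molecules of the two sides; the geometries come from B3LYP-D3(BJ)/def2-SVP and stay the same at both levels; all energies are electronic energies in the gas phase. This step's reaction energy reads -48.9 kcal/mol at B3LYP-D3(BJ)/def2-SVP and -54.0 kcal/mol at B3LYP-D3(BJ)/def2-TZVP, a shift of -5.1 kcal/mol. For this class (367 counted steps), the same change of level shifts the reaction energy by -5.2 kcal/mol in the median, by -6.1 kcal/mol to -4.8 kcal/mol in eight of ten; among those counted, this step lies inside that span. Given a further step of the class, the estimate of the reaction energy at B3LYP-D3(BJ)/def2-TZVP is the value at B3LYP-D3(BJ)/def2-SVP less 5.2 kcal/mol, give or take 0.9 kcal/mol (how far the span above reaches from its median); the margin is on the shift between the two levels alone, not on how accurate either level is. On this step: -48.9 kcal/mol less 5.2 kcal/mol gives -54.1 kcal/mol; the value computed at B3LYP-D3(BJ)/def2-TZVP is -54.0 kcal/mol; the difference, 0.1 kcal/mol, is inside the margin. B3LYP-D3(BJ)/def2-TZVP puts this step's reaction energy too low: on the same geometries ωB97M-V/def2-TZVP gives -45.0 kcal/mol.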